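`[H]/N=[C:1]1\[O:5][CH2:4][C@@H:3]1O`

Which of the bonds C3-C4, O5-C1, C3-C1 and C4-O5 have to be made or broken in `[H]/N=[C:1]1\[O:5][CH2:4][C@@H:3]1O>>[O:5]=[CH2:4].N=[C:1]=[CH:3]O`, and what barrier does the step carry? A carbon-carbon bond breaks, a carbon-oxygen bond breaks, a carbon-carbon single bond becomes a double bond and a carbon-oxygen single bond becomes a double bond: this pattern the step shares with the other members of its class, steps that start from one molecule, all from two public data sets, all recomputed alike. Membership goes by the changing bonds and by which of them share an atom, not by what else the molecule bears; the largest member has 9 non-hydrogen atoms. The reactant `[H]/N=[C:1]1\[O:5][CH2:4][C@@H:3]1O` is an oxetane, a four-membered ring of C1, O5, C4 and C3. C1 lies between O5 and C3 and carries, outside the ring, a double bond to a nitrogen that bears one hydrogen. C3 is a stereocentre and bears a hydroxyl group and one hydrogen. C4 is a methylene group between C3 and O5, and O5 bears nothing beyond its two ring bonds. The ring opens on two opposite sides: C3-C4 breaks and O5-C1 breaks. C3-C1 rises to a double bond, and C4-O5 rises to a double bond. At the saddle point the reacting atoms C1, C3, C4 and O5 form a ring of four atoms. The products are formaldehyde, `C=O`, and `N=[C:1]=[CH:3]O`, in which C1 now bears two double bonds, to nitrogen and to C3, and C3 is no longer a stereocentre. Counted from the minimum at the reactant end of the path: electronic energies, gas phase, geometries from B3LYP-D3(BJ)/def2-SVP throughout. The barrier of this step: 58.0 kcal/mol at B3LYP-D3(BJ)/def2-SVP; 65.4 kcal/mol at ωB97M-V/def2-TZVP; the move, +7.4 kcal/mol. Among the 99 steps of its class computed alike the median move is +3.8 kcal/mol; between +1.7 kcal/mol and +5.4 kcal/mol lie eight of ten: this step lies over the upper end of that span. The barrier at ωB97M-V/def2-TZVP of a next step computed alike is estimated by its barrier at B3LYP-D3(BJ)/def2-SVP with the class's median added, give or take 2.1 kcal/mol: it held in eight of ten or more of these steps. With nothing added this step's barriers at B3LYP-D3(BJ)/def2-SVP and at ωB97M-V/def2-TZVP lie 7.4 kcal/mol apart; adding the median gives 61.8 kcal/mol and leaves 3.6 kcal/mol: outside the allowance. The 99 steps counted include this step.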